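`CNC(=O)[C@H:9]([CH2:7][CH:8]=[CH2:4])[CH:6]=[CH2:2]>>CNC(=O)/[CH:9]=[CH:6]\[CH2:2][CH2:4][CH:8]=[CH2:7]`

`c1ccc(O[C@@H:9]([CH2:7][CH:8]=[CH2:4])[CH:6]=[CH2:2])cc1>>c1ccc(O/[CH:9]=[CH:6]\[CH2:2][CH2:4][CH:8]=[CH2:7])cc1`

Taken from left to right as drawn, the one reaction is a Cope rearrangement and so is the other.

The methylcarbamoyl member and the phenoxy member share six carbon atoms in an open chain, and the bond changes along that chain are the same in both. Read along it, the order on the left-hand side is C2, C6, C9, C7, C8, C4. There C6-C2 and C4-C8 are the two double bonds, one at each end, and C7-C9 is the single bond in the middle. On the right-hand side, C4-C2 forms, a new single bond joining the two old chain ends. C7-C9 breaks, which leaves C9 and C7 as the ends of the new chain. C9-C6 rises to a double bond and so does C8-C7; C6-C2 drops to a single bond and so does C4-C8. The right-hand chain reads C9, C6, C2, C4, C8, C7. The one group that is changed sits on C9: a methylcarbamoyl group, attached through its carbonyl carbon, in the methylcarbamoyl member, and a phenoxy group, attached through its oxygen, in the phenoxy member. C9 is an atom whose bonds change: on the left-hand side the group stands on an end of the breaking bond, on the right-hand side on an end of the double bond C9-C6.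

The reaction energies compared are electronic ones, from the single level B3LYP-D3(BJ)/def2-SVP; structures are not part of the comparison: reactants and products are the gas-phase ones in both media; lower means further towards the negative; at 1.0 kcal/mol or less apart, two reaction energies are too close to call; for both members the reaction energy is taken between the reactant and the product, each at its lowest located minimum, right-hand side less left-hand side.

In the gas phase the methylcarbamoyl member shows a reaction energy of -1.9 kcal/mol, the phenoxy member one of -3.9 kcal/mol: a difference of 2.0 kcal/mol, and the phenoxy member lies lower.

The methylcarbamoyl member's reaction energy in a conductor-like polarizable continuum model of acetonitrile amounts to -2.7 kcal/mol, the phenoxy member's to -3.3 kcal/mol; with a difference of 0.6 kcal/mol no lower member is named.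

The difference, the phenoxy member's reaction energy less the methylcarbamoyl member's, is what a formal exchange would cost or give: the phenoxy member's reaction forwards together with the methylcarbamoyl member's backwards.

The shifts from the gas phase to the conductor-like model of acetonitrile are -0.8 kcal/mol (the methylcarbamoyl member) and +0.6 kcal/mol (the phenoxy member); that takes the difference from -2.0 kcal/mol to -0.6 kcal/mol: a change of 1.4 kcal/mol.

The count for this class covers 218 pairs built from 172 reactions: by size, reaction energies shift by 0.3 kcal/mol in the median and differences change by 0.3 kcal/mol; eight in ten differences change by no more than 0.7 kcal/mol; for the 157 pairs that can be ranked in the gas phase, the ranking in the conductor-like model of acetonitrile is the same in 147, reversed in none and too close to call in 10; this pair is part of that count.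

If the pair is a new one of this class, estimate the difference in the conductor-like model of acetonitrile by the one in the gas phase; eight times out of ten the two lie within 0.7 kcal/mol; the lower member stays the lower in 147 of 157 pairs that can be ranked; for a single reaction energy the median shift, 0.3 kcal/mol, is not above the 0.3 kcal/mol by which a difference changes; the 0.7 kcal/mol reflects how the differences scatter, not how accurate the continuum model is.

In this pair the difference changes by 1.4 kcal/mol, outside the rule's 0.7 kcal/mol; the phenoxy member lies lower in the gas phase, while in the conductor-like model of acetonitrile no lower member can be named.

How often such an estimate holds was counted on some computed cases of the class; for further cases it may hold less often.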